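`c1coc([C:5]2=[CH:7][CH2:3][N:8]=[N:1][CH2:6]2)c1>>c1coc([C:5]([CH:7]=[CH2:3])=[CH2:6])c1.[N:1]#[N:8]`

`[CH:7]1=[CH:5][CH2:6][N:1]=[N:8][CH2:3]1>>[CH:7]([CH:5]=[CH2:6])=[CH2:3].[N:1]#[N:8]`

Read from left to right, both reactions drawn here are of one class: each is a retro-Diels-Alder loss of dinitrogen from a 3,6-dihydropyridazine to a diene.

One change separates the two structures: the group on C5, which is a 2-furyl ring in the 2-furyl member and plain hydrogen in the hydrogen member. Everything else in the drawings carries the same labels. Each reactant is a six-membered ring with two adjacent nitrogens joined by a double bond, a methylene on each of those nitrogens, and a carbon-carbon double bond on the far side of the ring. Going round the ring: C5, C7, C3, N8, N1, C6. In both members two bonds break, C6-N1 and C3-N8, and no new bond forms between atoms that were unconnected. C5-C7 drops to a single bond, while C6-C5 and C7-C3 each rise to a double bond. N8-N1 becomes the triple bond of dinitrogen. The varied group sits on C5, an atom that keeps all its neighbours and stands next to C6, one of the two carbons that lose a nitrogen. The products are dinitrogen plus a diene: butadiene from the hydrogen member, and butadiene carrying the 2-furyl ring on C5 from the 2-furyl member.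

One set of geometries, from B3LYP-D3(BJ)/def2-SVP, serves both levels; the zero of both barriers is the reactant at its lowest located minimum; at 1.0 kcal/mol or less a gap counts as too close to call; electronic energy and the gas phase hold for every barrier here.

At B3LYP-D3(BJ)/def2-SVP one finds a barrier of 10.5 kcal/mol for the 2-furyl member and of 9.3 kcal/mol for the hydrogen member: the two lie 1.2 kcal/mol apart, and the hydrogen member has the lower barrier.

The 2-furyl member comes to a barrier of 13.5 kcal/mol at ωB97M-V/def2-TZVP, the hydrogen member to one of 12.5 kcal/mol: 1.0 kcal/mol apart, and so too close to call.

With the change of level the 2-furyl member's barrier moves by +3.0 kcal/mol and the hydrogen member's by +3.2 kcal/mol; the gap, the hydrogen member's barrier less the 2-furyl member's, goes from -1.2 kcal/mol to -1.0 kcal/mol: a move of 0.2 kcal/mol.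

With 315 pairs of 253 reactions of this class counted, a gap moves by 0.4 kcal/mol in the median where a barrier moves by 3.4 kcal/mol (sizes alone), and by 0.8 kcal/mol or less in eight pairs of ten; of the 144 pairs whose gap is called at B3LYP-D3(BJ)/def2-SVP, the order is kept at ωB97M-V/def2-TZVP by 120, turned round by none and too close to call for 24; the count holds this pair too.

Where a further pair of the class comes in, the gap at ωB97M-V/def2-TZVP is estimated as the gap at B3LYP-D3(BJ)/def2-SVP, plus or minus 0.8 kcal/mol in eight cases of ten; against a gap's 0.4 kcal/mol, a barrier's own median move is 3.4 kcal/mol: twice as much or more; these numbers are on the change of level alone, not on how true either level is.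

This pair's own move of the gap, 0.2 kcal/mol, lies within the 0.8 kcal/mol of eight in ten; the pair's order, called at B3LYP-D3(BJ)/def2-SVP, comes too close to call at ωB97M-V/def2-TZVP.

How often such an estimate holds was counted on some computed cases of the class; for further cases it may hold less often.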